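Which bonds are made and which are broken in `FC(F)c1ccc([C:5]#[N+:7][S-:9])cc1.N#C[C:3]#[C:2]C#N>>N#C[c:3]1[c:5](-c2ccc(C(F)F)cc2)[n:7][s:9][c:2]1C#N`, and what stands at the reacting atoms?

C5-C3 and S9-C2 have to be made, and C5-N7 and C3-C2, both drawn as triple bonds on the left, each drop to a double bond in a Kekulé drawing of the product. The step drawn here, read from left to right, is a 1,3-dipolar cycloaddition of a nitrile sulfide to an alkyne.

The nitrile sulfide `FC(F)c1ccc([C:5]#[N+:7][S-:9])cc1` carries the three-atom chain C5, N7, S9 on a benzene ring, with a difluoromethyl group at the ring position para to C5. Of its two reacting atoms, C5 carries the aryl ring and S9 carries no substituent. Its formal charges stand on N7, positive, and S9, negative. The alkyne `N#C[C:3]#[C:2]C#N` is dicyanoacetylene: C3 and C2 share the triple bond, and each bears one cyano group. Both ends of the alkyne carry the same group, so exchanging the labels C3 and C2 gives the same drawn product. All the atoms of both molecules appear in the product, and the drawing shows no by-product. The product `N#C[c:3]1[c:5](-c2ccc(C(F)F)cc2)[n:7][s:9][c:2]1C#N` is an isothiazole, a five-membered ring of three carbon atoms, one nitrogen and one sulfur, and it is drawn without formal charges. S9 has one bonded neighbour on the left and two on the right; C5, C3 and C2 each have two on the left and three on the right.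

The class is one in which two molecules become one; the two reaction energies told here are taken between the separate, relaxed molecules of the two sides, as the product side's energy less the reactant side's; the geometries, the harmonic frequencies and the energies all come from one level, B3LYP-D3(BJ)/def2-SVP in the gas phase. This step has an electronic reaction energy of -76.7 kcal/mol; with zero-point energy it stands at -73.5 kcal/mol: a correction of +3.2 kcal/mol. Zero-point energy is what vibrations hold even at absolute zero; where two molecules join, part of their translation and rotation turns into new vibrations, which add to the product side's zero-point energy. Leaving the class aside and counting all 22,029 computed steps in which two molecules become one, none larger than 28 non-hydrogen atoms, the median correction is +4.5 kcal/mol, four in five from +3.4 kcal/mol to +5.6 kcal/mol; where no class is known, add 4.5 kcal/mol to the electronic reaction energy and keep a margin of 1.1 kcal/mol. That margin comes from the classes counted, most of them cycloadditions, and holds less often outside them. Counting this class alone, 396 steps give a median correction of +4.1 kcal/mol, four in five between +3.6 kcal/mol and +4.8 kcal/mol; the step told here stands under that range. The finer rule puts the reaction energy with zero-point energy of a further step of the class at its electronic reaction energy plus 4.1 kcal/mol, margin 0.7 kcal/mol, as far as that range reaches from the median; it is the correction's spread that the margin measures: how accurate the reaction energy is at this level is another matter. This step by the coarser rule: -72.2 kcal/mol, against -73.5 kcal/mol from the calculation, a gap of 1.3 kcal/mol, outside that rule's margin of 1.1 kcal/mol. With the class's median instead, -76.7 kcal/mol plus 4.1 kcal/mol makes -72.6 kcal/mol, 0.9 kcal/mol away from the computed -73.5 kcal/mol, outside the class's margin of 0.7 kcal/mol; here the class's rule comes nearer. B3LYP-D3(BJ)/def2-SVP puts this step's electronic reaction energy too high: on the same geometries ωB97M-V/def2-TZVP gives -88.5 kcal/mol.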